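At the reactant end of the path every bond is still as drawn on the left of the reaction: `[N-:8]=[N+:7]=[O:3].CC(=O)OC[C:9]1=[CH:2]CCCC1>>CC(=O)OC[C@@:9]12CCCC[C@@H:2]1[N:8]=[N:7][O:3]2`. The left side holds two molecules. Nitrous oxide is a chain of three atoms, with N8 at one end, N7 in the middle and O3 at the other end; as drawn, N8 carries the negative formal charge and N7 the positive one. The alkene is a six-membered carbon ring with one double bond, between C9 and C2. C2 carries a hydrogen, and C9 carries a methylene group that leads through an oxygen to the acetate ester.

The step drawn here, read from left to right, is a 1,3-dipolar cycloaddition of nitrous oxide to an alkene.

Compare the two sides of the drawing and the changes can be read off. Two bonds form, O3-C9 and N8-C2. C9-C2 drops to a single bond, and O3-N7 drops to a single bond. The right side shows one molecule: the six-membered ring stays, and a new five-membered ring of C9, C2, N8, N7 and O3 shares the C9-C2 edge with it. The formal charges are gone on that side, and the ester group is drawn alike on both sides. C9 now carries four single bonds, none of them to hydrogen.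

Now to the numbers, and to what they refer to. Energies are given in electronic energy at B3LYP-D3(BJ)/def2-SVP in the gas phase and a barrier is counted from the complex of the two partners, unless something else is named. By bond order is meant the Wiberg bond order in the IAO basis, by charge the IAO charge.

The atom pairs to watch along the path are O3 with C9 and N8 with C2. At 26% of the stretch of the path in which the bonds change, the electronic energy at B3LYP-D3(BJ)/def2-SVP in the gas phase is 24.8 kcal/mol above the complex of the two partners, with O3-C9 at 2.26 Å (bond order 0.15), N8-C2 at 2.18 Å (0.23).

How high is the top of the climb? The step has a barrier that comes to 27.8 kcal/mol in electronic energy above the complex of the two partners at B3LYP-D3(BJ)/def2-SVP in the gas phase. Beside it stands a barrier that comes to 32.2 kcal/mol in electronic energy above the complex of the two partners at ωB97M-V/def2-TZVP//B3LYP-D3(BJ)/def2-SVP in the gas phase.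

Where along the stretch does that top stand? The transition state lies at 44% of the stretch of the path in which the bonds change.

How far have the two forming bonds come there? The two forming bonds have made 40% of their change in bond order at the transition state, on average: by that measure (under 40% early, over 60% late) it is central; where it lies on the way, in per cent of the stretch, is another measure. The path runs in one stage.

Now look again at O3-C9 and N8-C2. At 73% of the stretch of the path in which the bonds change, the electronic energy at B3LYP-D3(BJ)/def2-SVP in the gas phase is 18.5 kcal/mol above the complex of the two partners, with O3-C9 at 1.85 Å (bond order 0.60), N8-C2 at 1.70 Å (0.80). From the point at 73% of that stretch the energy has 21.5 kcal/mol yet to fall to the minimum at the product end of the path. For the step, the calculation gives a -3.0 kcal/mol reaction energy in electronic energy between the minima at the two ends of the path at B3LYP-D3(BJ)/def2-SVP in the gas phase.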